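`N#Cc1ccc(-c2ccc(-[c:5]3[n:2][s:4][c:1](=O)[o:6]3)cc2)cc1`

Two bonds have to be broken, C5-O6 and S4-C1, and two others, C5-N2 and C1-O6, change their order in `N#Cc1ccc(-c2ccc(-[c:5]3[n:2][s:4][c:1](=O)[o:6]3)cc2)cc1>>N#Cc1ccc(-c2ccc([C:5]#[N+:2][S-:4])cc2)cc1.O=[C:1]=[O:6]`. The step drawn here, read from left to right, is a loss of carbon dioxide from a 1,3,4-oxathiazol-2-one to a nitrile sulfide.

The reactant is one molecule, in which a five-membered ring is attached to a biphenyl unit. That ring runs C5, N2, S4, C1, O6 and back to C5, and so holds two carbons, one nitrogen, one sulfur and one oxygen. C5 bears the biphenyl unit as its substituent. C1 is a carbonyl carbon: beyond S4 and O6 it bears an exocyclic oxygen, unlabelled and joined by a double bond. N2, S4 and O6 bear no group outside the ring. The benzene ring attached to C5 is linked at its para position to a second benzene ring, and that second ring carries a cyano group para to the link. The biphenyl unit and its cyano group are drawn unaltered on both sides of the reaction.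

C5-O6 breaks, and S4-C1 breaks in the same step. These are two separate bonds of the five-membered ring, so the ring opens and falls into two molecules, while the nitrogen-sulfur bond stays in place. What is new on the biphenyl unit is a chain of C5, N2 and S4, with a triple bond C5-N2, a formal positive charge on N2 and a formal negative charge on S4. C1-O6 rises to a double bond, and C1 now bears two double bonds to oxygen in carbon dioxide.

Both barriers count from the reactant at its lowest located minimum, at B3LYP-D3(BJ)/def2-SVP, with geometries and harmonic frequencies of that level, as an ideal gas at 298.15 K and 1 atm; in this class one molecule passes through the saddle point. A Gibbs free energy of activation adds to the electronic barrier the changes in zero-point energy, thermal enthalpy and, times minus the temperature, entropy. 34.2 kcal/mol in electronic energy, 30.9 kcal/mol in free energy: a correction of -3.3 kcal/mol. By itself the entropy term is -1.7 kcal/mol: on one molecule's way to the saddle point, translation and nearly all rotation stay as they were. Over 197 counted reactions of the class: a median of -3.4 kcal/mol, -4.0 kcal/mol to -2.9 kcal/mol for four in five; here it lies inside that range. For a further reaction of the class: its electronic barrier less 3.4 kcal/mol, margin 0.6 kcal/mol: enough in at least four of five counted reactions. 34.2 kcal/mol less 3.4 kcal/mol leaves 30.8 kcal/mol; computed: 30.9 kcal/mol; the gap, 0.1 kcal/mol, lies inside the margin. On the same geometries the more reliable ωB97M-V/def2-TZVP gives this step an electronic barrier of 42.1 kcal/mol.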